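`[H]/N=[C:5](C)\[CH:8]=[C:3](\N)[O:4]C`

Which bonds have to be made and broken among C5-O4, C5-C8 and C3-O4, and what of C3-C8? Read them off `[H]/N=[C:5](C)\[CH:8]=[C:3](\N)[O:4]C>>[H]/N=[C:5](/C)[O:4]C.N[C:3]#[CH:8]`. What changes in this step is this: a carbon-oxygen bond forms, a carbon-carbon bond breaks, a carbon-oxygen bond breaks and a carbon-carbon double bond becomes a triple bond; the class of this step holds steps that start from one molecule, taken from a public data set and computed anew, that share one pattern of such changes with it. In the steps of one class the same bonds change and the same ones share an atom; the members have at most 10 non-hydrogen atoms.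

What do you have on the left? One open chain. C5 is an imine carbon: it carries a double bond to a nitrogen with one hydrogen on it, a methyl group, and C8. C8 bears one hydrogen and is double-bonded to C3. C3 carries an amino group and O4, and O4 carries a methyl group. Where does the chain come apart? C5-C8 breaks and C3-O4 breaks, while C5-O4 forms, and you are left with two molecules. At the saddle point the reacting atoms C5, O4, C3 and C8 form a ring of four atoms. What is new in the products? In `[H]/N=[C:5](/C)[O:4]C`, C5 now bears O4 in place of C8. In `[CH:8]#[C:3]N`, C3 and C8 are joined by a triple bond, with the amino group on C3 and the hydrogen on C8.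

The geometries come from B3LYP-D3(BJ)/def2-SVP; the barriers, electronic energies in the gas phase, count from the minimum at the reactant end of the path. Between B3LYP-D3(BJ)/def2-SVP and ωB97M-V/def2-TZVP this step's barrier moves by +1.6 kcal/mol: from 84.8 kcal/mol to 86.4 kcal/mol. In its class, 87 steps computed alike, the same change comes to +0.3 kcal/mol in the median and to between -4.0 kcal/mol and +4.1 kcal/mol in eight of ten: this step lies inside that span. The class's median move is small, +0.3 kcal/mol, so it is the allowance that counts; the barrier at ωB97M-V/def2-TZVP of a next step computed alike is estimated by its barrier at B3LYP-D3(BJ)/def2-SVP with the class's median added, give or take 4.3 kcal/mol: it held in eight of ten or more of these steps. 1.6 kcal/mol is this step's miss with nothing added, 1.3 kcal/mol its miss with the median added (84.8 kcal/mol gives 85.1 kcal/mol, against 86.4 kcal/mol at ωB97M-V/def2-TZVP); the second is within the allowance. The 87 steps counted include this step.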